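As drawn, the reactant `[H]/N=[C:3]1/[CH:1]=[CH:6][C-:5]=[NH+:9]1` is a ring of five atoms: N9, C3, C1, C6 and C5. C3 carries an exocyclic imine group, whose nitrogen bears one hydrogen, and C3 is bonded within the ring to N9 and to C1. N9 bears a hydrogen and a formal positive charge; its other neighbour, C5, has no hydrogen and holds the formal negative charge. C1 and C6 each carry one hydrogen and are joined by a double bond.

The product `N=[C:3]=[CH:1][CH:6]=[C:5]=[NH:9]` is an open chain. Only one bond has to be given up: N9-C3 breaks, and the ring opens. The remaining changes are shifts of bond order along the carbon chain. C6-C1 drops to a single bond, C1-C3 rises to a double bond, and C6-C5 rises to a double bond. Both ends of the chain then carry cumulated double bonds, each ending in a nitrogen with one hydrogen, and the formal charges are gone. At the saddle point the reacting atoms form a ring of five atoms.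

The saddle point and the minima on both sides of it were optimised at B3LYP-D3(BJ)/def2-SVP; the two other levels considered are single points on those geometries. Two questions are open. How high is the barrier to this ring opening? And what does going to each of the other two levels do to it?

The convention comes first: barriers are counted from the minimum at the reactant end of the path; unless something else is named they are given in electronic energy, in the gas phase, at B3LYP-D3(BJ)/def2-SVP.

The shifts are taken in turn. For the step to the second level, in electronic energy in the gas phase, the change from B3LYP-D3(BJ)/def2-SVP to M06-2X/def2-TZVP//B3LYP-D3(BJ)/def2-SVP raises the barrier, counted from the minimum at the reactant end of the path, by 5.3 kcal/mol. For the step to the third level, in electronic energy in the gas phase, the change from B3LYP-D3(BJ)/def2-SVP to ωB97M-V/def2-TZVP//B3LYP-D3(BJ)/def2-SVP raises the barrier, counted from the minimum at the reactant end of the path, by 6.7 kcal/mol.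

The barriers themselves stand in the same order of levels: with the saddle point and the minima on both sides kept as optimised at B3LYP-D3(BJ)/def2-SVP, the barrier in electronic energy above the minimum at the reactant end of the path in the gas phase comes to 27.6 kcal/mol at B3LYP-D3(BJ)/def2-SVP, 33.0 kcal/mol at M06-2X/def2-TZVP and 34.4 kcal/mol at ωB97M-V/def2-TZVP.

There remains the balance between ring and open chain. At the geometry's own level the calculation finds a reaction energy of -3.7 kcal/mol in electronic energy between the minima at the two ends of the path at B3LYP-D3(BJ)/def2-SVP in the gas phase. The second level yields a reaction energy of -4.4 kcal/mol in electronic energy between the minima at the two ends of the path at M06-2X/def2-TZVP//B3LYP-D3(BJ)/def2-SVP in the gas phase. The third level returns a reaction energy of -0.5 kcal/mol in electronic energy between the minima at the two ends of the path at ωB97M-V/def2-TZVP//B3LYP-D3(BJ)/def2-SVP in the gas phase.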